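The forecaster's first thought: a six-membered ring should close between a four-carbon chain and a carbonyl group. I start there and check it against the drawing. Partner A is `[CH2:2]=[CH:1][C:8](=[CH2:5])C(F)(F)F`, which bears C1, C2, C5 and C8, and partner B is `[O:3]=[CH:7]c1cccs1`, which bears O3 and C7. C5 and C2 are the two methylene ends of partner A. C8 carries the trifluoromethyl group. C7 carries the thiophene ring and a double bond to O3. In the product `FC(F)(F)[C:8]1=[CH:1][CH2:2][O:3][C@@H:7](c2cccs2)[CH2:5]1` C5-C7 is a new bond. C2-O3 is a new bond as well. C8-C1 rises to a double bond. C5-C8 drops to a single bond, C1-C2 drops to a single bond, and C7-O3 drops to a single bond. The reacting atoms form a ring of six atoms at the saddle point, and the path is the endo one. That much I can read off.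

Now the forecast. The forecaster reasoned that the trifluoromethyl group would leave the four-carbon chain short of electrons. It reasoned that a carbonyl group would be a poor partner for such a chain when nothing helps it along. The barrier was expected to exceed that of an all-carbon ring closure with an activated alkene.

On the geometry, the forecaster argued that the thiophene ring would support positive character at C7 while O3 would take up electron density. It expected the carbon-carbon contact to be the tighter one and the carbon-oxygen contact to stay the longer one. The forecaster thought that one advanced bond and one delayed bond would average out, and it guessed a central transition state.

I leave the forecast and go through the calculation item by item. Geometry comes before energy. I look at the carbon-carbon contact. The optimised saddle point has C5-C7 at 2.14 Å at the transition state. On this distance: the forecast of 2.02 Å for C5-C7 was 0.12 Å too short, which counts as a hit. At the far end the same pair stands as C5-C7 at 1.53 Å at the product end of the path.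

I move to the oxygen side. Here the calculation finds C2-O3 at 1.89 Å at the transition state. The forecast of 2.30 Å for C2-O3 was 0.41 Å too long. The guess that the carbon-carbon contact would be the tighter one does not hold: the carbon-oxygen contact is the shorter. For reference, the finished ring has C2-O3 at 1.41 Å at the product end of the path.

Lengths of different kinds of bond are hard to set side by side. I need bond orders. A note on what they mean: the bond orders are of Wiberg's kind, in the IAO basis and the charges are IAO charges, at B3LYP-D3(BJ)/def2-SVP. With that settled, the bond order of C5-C7 at the transition state, 0.41, and that of C2-O3, 0.46, are about the same. I also note that along the path the bonds change in one stage. Charge moves between the partners too: partner A has given up 0.14 e of charge at the transition state.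

Next, the energy. I fix the convention: barriers are counted from the separated molecules; unless something else is named they are given in electronic energy, in the gas phase, at ωB97M-V/def2-TZVP//B3LYP-D3(BJ)/def2-SVP. At the level of the geometry the climb comes out as a barrier of 19.8 kcal/mol in electronic energy above the separated molecules at B3LYP-D3(BJ)/def2-SVP in the gas phase. I split that number into its parts. On the cost of bending, the electronic distortion energy of partner A at B3LYP-D3(BJ)/def2-SVP in the gas phase, 28.4 kcal/mol, is larger than that of partner B, 12.4 kcal/mol. Against this stands an electronic interaction energy of -20.9 kcal/mol between the two distorted partners at the transition state at B3LYP-D3(BJ)/def2-SVP in the gas phase. The refined energy yields a barrier of 25.9 kcal/mol in electronic energy above the separated molecules at ωB97M-V/def2-TZVP//B3LYP-D3(BJ)/def2-SVP in the gas phase. As for the height, the blind forecast of 28.0 kcal/mol for the barrier in electronic energy above the separated molecules at ωB97M-V/def2-TZVP//B3LYP-D3(BJ)/def2-SVP in the gas phase was 2.1 kcal/mol too high. Across the whole step I find a reaction energy of -25.8 kcal/mol in electronic energy between the separate, relaxed molecules of the two sides at ωB97M-V/def2-TZVP//B3LYP-D3(BJ)/def2-SVP in the gas phase.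

One question is left: where on the path does the saddle point sit? By bond order, the two forming bonds have made 44% of their change in bond order on average at the transition state. Concerning that position, the blind forecast that the transition state would be central holds: the transition state is central.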